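`C[Si](C)(C)C[C@:2]1(C)[CH:9]=[CH:1][O:8]1>>C[Si](C)(C)C/[C:2](C)=[CH:9]/[CH:1]=[O:8]`

`CC(C)(C)[C@:2]1(C)[CH:9]=[CH:1][O:8]1>>CC(C)(C)/[C:2](C)=[CH:9]/[CH:1]=[O:8]`

The two reactions shown share their class: either one, taken from left to right as drawn, is a four-electron ring opening of a 2H-oxete.

The (trimethylsilyl)methyl member and the tert-butyl member share one core, and their atoms carry the same labels. The left-hand side of each is a four-membered ring of one oxygen and three carbons. In that ring, O8 is bonded to C1 and C2, and C9 links C1 to C2. The right-hand side of each is an open chain that ends in an aldehyde group at C1. The bond O8-C2 breaks, which opens the ring. C9-C2 rises to a double bond, and O8-C1 rises to a double bond. C1-C9 drops to a single bond. The one group that differs between the two members stands on C2, an atom whose bonds change, on the left-hand side and on the right-hand side alike. In the (trimethylsilyl)methyl member, C2 bears a methylene carbon, and that carbon bears a silicon atom with three methyl groups. In the tert-butyl member, C2 bears a carbon with three methyl groups directly.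

Two reaction energies within 1.0 kcal/mol of each other are too close to call; otherwise the more negative one is named as the lower; both reaction energies are defined alike: the difference between the reactant and the product, each at its lowest located minimum, with the left-hand side subtracted; what is compared throughout is the electronic reaction energy at B3LYP-D3(BJ)/def2-SVP; structures are not part of the comparison: reactants and products are the gas-phase ones in both media. In the gas phase the (trimethylsilyl)methyl member shows a reaction energy of -29.7 kcal/mol, the tert-butyl member one of -25.8 kcal/mol; the difference comes to 3.9 kcal/mol, and the lower value belongs to the (trimethylsilyl)methyl member. The (trimethylsilyl)methyl member has a reaction energy of -31.9 kcal/mol in a conductor-like polarizable continuum model of acetonitrile, the tert-butyl member one of -27.1 kcal/mol; the (trimethylsilyl)methyl member's reaction energy is the lower of the two, by 4.8 kcal/mol. The difference, the tert-butyl member's reaction energy less the (trimethylsilyl)methyl member's, is itself a reaction energy: that of a formal exchange, the tert-butyl member's reaction run forwards and the (trimethylsilyl)methyl member's run backwards. The (trimethylsilyl)methyl member's reaction energy shifts by -2.2 kcal/mol between the gas phase and the conductor-like model of acetonitrile; the tert-butyl member's shifts by -1.3 kcal/mol: the difference goes from +3.9 kcal/mol to +4.8 kcal/mol, a change of 0.9 kcal/mol. The count for this class covers 368 pairs built from 264 reactions: a reaction energy shifts by 1.0 kcal/mol in the median, a difference by 0.6 kcal/mol (sizes only); eight in ten differences change by 1.1 kcal/mol at most; a lower member is named in the gas phase in 303 pairs; in the conductor-like model of acetonitrile that member stays lower in 289, gives way in none, and the call is too close in 14; that count includes this pair. Given a further pair from this class, take the difference as it stands in the gas phase and use that value in the conductor-like model of acetonitrile: eight pairs out of ten stay within 1.1 kcal/mol; the ranking is kept in 289 of 303 ranked pairs; one reaction energy alone shifts by 1.0 kcal/mol in the median, more than the 0.6 kcal/mol of a difference but short of double; agreement between the two settings is counted; the accuracy of the continuum model is a separate matter. In this pair the difference changes by 0.9 kcal/mol, within the rule's 1.1 kcal/mol; in the gas phase as in the conductor-like model of acetonitrile, the lower reaction energy belongs to the (trimethylsilyl)methyl member.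

How often such an estimate holds was counted on some computed cases of the class; for further cases it may hold less often.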